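The diene `CC/[CH:9]=[CH:4]/[CH:2]=[CH2:8]` carries an ethyl group on its terminal carbon C9, and its other terminus, C8, is a methylene end; C4 and C2 are the inner carbons between them. The dienophile `O=C1OC(=O)[CH:1]=[CH:3]1` is a five-membered cyclic anhydride: its alkene carbons C1 and C3 are joined by a double bond, each is bonded to a carbonyl carbon of the ring, and a ring oxygen bridges the two carbonyl groups. The reaction joins the ends of the diene to the alkene carbons: `CC/[CH:9]=[CH:4]/[CH:2]=[CH2:8].O=C1OC(=O)[CH:1]=[CH:3]1>>CC[C@@H:9]1[CH:4]=[CH:2][CH2:8][C@@H:3]2C(=O)OC(=O)[C@H:1]12`. Two bonds form, C8-C3 and C9-C1. Each of C8-C2, C4-C9 and C3-C1 drops to a single bond, and C2-C4 rises to a double bond. The product holds a six-membered carbon ring fused to the anhydride ring. Both paths make these same bonds, and on each the reacting atoms form a ring of six atoms at the transition state. The paths go by two names, endo and exo, and they lead to two stereoisomers, the endo product `CC[C@@H]1C=CC[C@@H]2C(=O)OC(=O)[C@@H]21` and the exo product `CC[C@H]1C=CC[C@@H]2C(=O)OC(=O)[C@H]12`.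

The forecaster reasoned that the two paths would differ only in where the anhydride ring would sit relative to the diene. On the endo path the carbonyl carbons should make a stabilising contact with the inner carbons C4 and C2. The forecaster thought that this contact would be especially effective in a cyclic dienophile with both carbonyl groups held pointing the same way. The exo path should forgo that contact and gain only a small relief of repulsive contact. The forecaster thought that the ethyl group would touch mainly the hydrogen on C1 and the bridging oxygen; it reasoned that this contact would be comparable on both paths. The forecaster also thought that the energies in use would overstate the attraction between the fragments in the endo geometry, and it expected this to widen the endo preference. The forecaster judged that the endo transition state would lie below the exo one, and it guessed a size for that gap.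

Unless something else is named, an energy here is an electronic energy at ωB97M-V/def2-TZVP on geometries from B3LYP-D3(BJ)/def2-SVP in the gas phase, and a barrier is counted from the separated molecules. For the order of the two paths, the blind forecast that the endo path would have the lower barrier holds: the barrier in electronic energy above the separated molecules at ωB97M-V/def2-TZVP//B3LYP-D3(BJ)/def2-SVP in the gas phase on the exo path, 12.7 kcal/mol, is higher than that on the endo path, 10.7 kcal/mol. The blind forecast of 2.0 kcal/mol for the gap by which the endo path would lie below the other, both barriers taken in electronic energy above the separated molecules at ωB97M-V/def2-TZVP//B3LYP-D3(BJ)/def2-SVP in the gas phase, came out exactly right, which counts as a hit.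

The next thing to follow on each path is the pair of forming bonds at its transition state. Bond orders are Wiberg bond orders in the IAO basis and charges are IAO charges, at B3LYP-D3(BJ)/def2-SVP. On the endo path, C9-C1 at the endo transition state, 2.38 Å, is longer than C8-C3, 2.15 Å. On the exo path, C8-C3 at the exo transition state, 2.19 Å, is shorter than C9-C1, 2.35 Å. As for the position along the path, the transition state is early in both paths.

Now the verdict on the two paths. The endo path is favoured over the exo path, of the paths computed. In numbers, the barrier in electronic energy above the separated molecules at ωB97M-V/def2-TZVP//B3LYP-D3(BJ)/def2-SVP in the gas phase of the exo path lies 2.0 kcal/mol above that of the endo path.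

The two saddle points can then be set side by side. In the geometry, C8-C3 at the exo transition state, 2.19 Å, is longer than that bond at the endo transition state, 2.15 Å. The two paths are about the same in the C9-C1 distance, the charge on C8, the charge on C9, the charge on C3 and the charge on C1, all at the transition state. Next come the two products. The reaction energy in electronic energy between the separate, relaxed molecules of the two sides at ωB97M-V/def2-TZVP//B3LYP-D3(BJ)/def2-SVP in the gas phase on the endo path, -46.1 kcal/mol, and that on the exo path, -46.3 kcal/mol, are about the same. One further pair of barriers comes from the method that supplied the geometries. The barrier in electronic energy above the separated molecules at B3LYP-D3(BJ)/def2-SVP in the gas phase on the endo path, 3.3 kcal/mol, is lower than that on the exo path, 5.6 kcal/mol.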